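Take the reaction as drawn, `COC(=O)C[C@@:3]1(C(F)(F)F)[CH2:4][C:1](=O)[O:5]1>>COC(=O)C[C:3](C(F)(F)F)=[CH2:4].O=[C:1]=[O:5]`: the ring carbon C3 carries a trifluoromethyl group and a side chain, a methylene group capped by a methyl ester, and it has no hydrogen. Next to it, C4 is a plain ring methylene with two hydrogens, and C1 is a carbonyl carbon, joined to C4 and to the ring oxygen O5.

As drawn, from left to right, this step is a loss of carbon dioxide from a beta-lactone ([2+2] cycloreversion to an alkene).

The reactant, `COC(=O)C[C@@:3]1(C(F)(F)F)[CH2:4][C:1](=O)[O:5]1`, has a ring of four atoms. Going round it from C3, the atoms are C4, C1 and O5, and O5 is joined back to C3 by a single bond. C3 has four different neighbours, O5, C4, the trifluoromethyl carbon and the side chain, and it is the one stereocentre in the drawing. One molecule stands on the left and two stand on the right. No hydrogen changes its carbon, and the ester side chain and the trifluoromethyl group are the same on both sides as drawn.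

Two bonds break, C4-C1 and C3-O5, and they lie on opposite sides of the ring. The remaining two ring bonds stay in place, and each rises to a double bond: C4-C3 in the alkene `[CH2:4]=[C:3](CC(=O)OC)C(F)(F)F`, O5-C1 in `O=[C:1]=[O:5]`. In the alkene, C3 now bears the trifluoromethyl group and the ester side chain, with oxygen gone from it and the stereocentre gone with it, and C4 is a terminal methylene. C1 now bears two oxygens, O5 and its old carbonyl oxygen, and no carbon.

Gas phase, electronic energies, barriers from the reactant at its lowest located minimum; the geometries come from B3LYP-D3(BJ)/def2-SVP.

At B3LYP-D3(BJ)/def2-SVP this step's barrier is 41.3 kcal/mol, at B3LYP-D3(BJ)/def2-TZVP 38.8 kcal/mol: a move by -2.5 kcal/mol.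

Its class, 166 steps computed alike, has a median of -3.1 kcal/mol for that change, with eight of ten from -3.9 kcal/mol to -2.3 kcal/mol: this step lies inside that span.

What to allow for on a next step of this class computed alike: 0.8 kcal/mol around the barrier at B3LYP-D3(BJ)/def2-SVP with the class's median added, as in eight of ten or more of these steps.

Held against this step: the sum, 38.2 kcal/mol, lies 0.6 kcal/mol from the barrier at B3LYP-D3(BJ)/def2-TZVP, 38.8 kcal/mol: inside the allowance. With the geometries unchanged, a better level, ωB97M-V/def2-TZVP, gives this step a barrier of 46.9 kcal/mol.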